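The ring in which the bonds change is read from the reaction `CC(=O)/[CH:3]=[N+:8](/C)[O-:5].C[C:6]#[C:7]c1ccoc1>>CC(=O)[C@@H:3]1[N:8](C)[O:5][C:7](c2ccoc2)=[C:6]1C`: it holds the five atoms C3, N8, O5, C7 and C6. The step drawn here, read from left to right, is a 1,3-dipolar cycloaddition of a nitrone to an alkyne. On the left, C3 carries a hydrogen and an acetyl group and is joined by a double bond to N8, which bears a methyl group, a formal positive charge and O5, the oxygen with the formal negative charge. In the second partner, C6 and C7 are the two ends of a triple bond; C6 carries a methyl group and C7 a furan ring attached through its third position. Two bonds form, C3-C6 and O5-C7. C3-N8 drops to a single bond, and C6-C7 is drawn as a double bond in the product, where the formal charges are gone. The transition state is s-trans: the oxygen of the non-reacting carbonyl group on C3 lies on the side of its bond to C3 away from the double bond C3-N8.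

Several questions are open. How high is the barrier of this step? From which point on the path is it counted, and how far does the number move with that choice? What happens to it when the same structures are taken to other levels of theory, and when a continuum medium surrounds them? Where does the step lead in energy?

Here the level is ωB97M-V/def2-TZVP//B3LYP-D3(BJ)/def2-SVP in the gas phase, energies are told in electronic energy and a barrier is measured from the separated molecules, save where something else is named. The calculation assigns the step a barrier of 11.6 kcal/mol at ωB97M-V/def2-TZVP//B3LYP-D3(BJ)/def2-SVP in the gas phase, in electronic energy, above the separated molecules. The two molecules can also meet before they react, and the same saddle point then carries a barrier of 19.1 kcal/mol at ωB97M-V/def2-TZVP//B3LYP-D3(BJ)/def2-SVP in the gas phase, in electronic energy, above the complex of the two partners. How far apart do the two zeros lie at the level of the geometries? Counted from the complex of the two partners the barrier in electronic energy at B3LYP-D3(BJ)/def2-SVP in the gas phase is 10.8 kcal/mol higher than counted from the separated molecules. Keep basis-set superposition in mind: with a double-zeta basis, partners that sit close use each other's basis functions, so the complex and the saddle point both come out a few kcal/mol too low relative to the separated molecules.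

Next the zero stays with the separated molecules and the geometries stay fixed, while the level of theory changes. One set of structures, the saddle point and the minima on both sides as optimised at B3LYP-D3(BJ)/def2-SVP, gives a barrier in electronic energy above the separated molecules in the gas phase of 7.3 kcal/mol at B3LYP-D3(BJ)/def2-SVP, 8.8 kcal/mol at M06-2X/6-31G(d), 6.2 kcal/mol at PBE0-D3(BJ)/def2-SVP, 15.2 kcal/mol at ωB97X-D/def2-TZVP and 11.6 kcal/mol at ωB97M-V/def2-TZVP. Against the level of the geometries, from B3LYP-D3(BJ)/def2-SVP to M06-2X/6-31G(d)//B3LYP-D3(BJ)/def2-SVP the barrier, counted from the separated molecules, rises by 1.5 kcal/mol; both barriers are in electronic energy in the gas phase. The second comparison uses the same reference: from B3LYP-D3(BJ)/def2-SVP to PBE0-D3(BJ)/def2-SVP//B3LYP-D3(BJ)/def2-SVP the barrier, counted from the separated molecules, falls by 1.1 kcal/mol; both barriers are in electronic energy in the gas phase. The third again starts from there: from B3LYP-D3(BJ)/def2-SVP to ωB97X-D/def2-TZVP//B3LYP-D3(BJ)/def2-SVP the barrier, counted from the separated molecules, rises by 7.9 kcal/mol; both barriers are in electronic energy in the gas phase.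

Continuum models of two solvents come last. The first solvent enters in two models: the barrier, counted from the separated molecules, rises by 2.4 kcal/mol on the way from the gas phase into a conductor-like polarizable continuum model of toluene, at B3LYP-D3(BJ)/def2-SVP, in electronic energy, and the barrier, counted from the separated molecules, rises by 3.5 kcal/mol on the way from the gas phase into the SMD (solvation model based on density) continuum model of toluene, at B3LYP-D3(BJ)/def2-SVP, in electronic energy. The second solvent also enters in two models: the barrier, counted from the separated molecules, rises by 4.3 kcal/mol on the way from the gas phase into a conductor-like polarizable continuum model of acetonitrile, at B3LYP-D3(BJ)/def2-SVP, in electronic energy, and the barrier, counted from the separated molecules, rises by 4.9 kcal/mol on the way from the gas phase into the SMD (solvation model based on density) continuum model of acetonitrile, at B3LYP-D3(BJ)/def2-SVP, in electronic energy.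

The path ends at the product `CC(=O)[C@H]1C(C)=C(c2ccoc2)ON1C`. The step has a reaction energy of -41.6 kcal/mol at ωB97M-V/def2-TZVP//B3LYP-D3(BJ)/def2-SVP in the gas phase, in electronic energy, between the minima at the two ends of the path. The path shows a reaction energy of -34.8 kcal/mol at B3LYP-D3(BJ)/def2-SVP in the gas phase, in electronic energy, between the minima at the two ends of the path.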